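The groups on the reacting atoms can be read from the drawn reaction, `C/[C:2](=[N:3]\C1OCCO1)[O:6][c:8]1ccccc1>>C[C:2]([N:3](C1OCCO1)[c:8]1ccccc1)=[O:6]`. The step drawn here, read from left to right, is a Chapman rearrangement. The molecule on the left, `C/[C:2](=[N:3]\C1OCCO1)[O:6][c:8]1ccccc1`, is an imidate built around C2. C2 carries a methyl group, a double bond to N3 and a single bond to O6. N3 has two neighbours, C2 and a carbon of a dioxolane ring. The dioxolane is a saturated ring of five members, two oxygens and three carbons. The ring carbon bonded to N3 lies between the two ring oxygens and carries one hydrogen. O6 also has two neighbours, C2 and C8. C8 belongs to an unsubstituted phenyl ring of six carbons; it bears the oxygen, and each of the other five ring carbons bears a hydrogen. The two sides of the arrow hold the same atoms, one molecule on each side, and neither molecule carries a formal charge. No bond inside the methyl group, the dioxolane ring or the phenyl ring changes. Four bonds change, all among C2, N3, O6 and C8. C8-N3 forms, a new bond between the nitrogen and the phenyl ring. C8-O6 breaks, and the link between that oxygen and the phenyl ring is lost. O6-C2 rises to a double bond. C2-N3 drops to a single bond. The neighbours of C2 remain the methyl carbon, N3 and O6. The product, `C[C:2](=[O:6])[N:3]([c:8]1ccccc1)C1OCCO1`, is an amide: O6 is now a carbonyl oxygen on C2, and N3 now bears three carbon neighbours, namely C2, the dioxolane ring carbon and C8 of the phenyl ring.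

In this class one molecule passes through the saddle point; level, geometries and harmonic frequencies: B3LYP-D3(BJ)/def2-SVP, gas phase; both barriers count from the reactant at its lowest located minimum. Vibrations keep half a quantum each even at absolute zero: the zero-point energy; its change on the way to the saddle point goes into the barrier. 41.3 kcal/mol in electronic energy, 39.6 kcal/mol with zero-point energy: a correction of -1.7 kcal/mol. Four in five of 127 counted reactions of the class show a correction from -1.9 kcal/mol to -1.4 kcal/mol, median -1.7 kcal/mol. Taking 1.7 kcal/mol off the electronic barrier of each of these reactions gave the one with zero-point energy to within 0.3 kcal/mol in at least four cases in five: the margin to keep. Here: 39.6 kcal/mol with the median correction, 39.6 kcal/mol by the calculation: 0.0 kcal/mol apart, inside the margin.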